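Which bonds have to be made and broken, named by their atom labels, in `CCC[CH2:9][C:7]Cl>>CCC/[CH:9]=[CH:7]\Cl`? As drawn, from left to right, this step is a 1,2-shift of hydrogen in a singlet carbene. H9-C7 forms, H9-C9 breaks, and C9-C7 rises to a double bond. These three changes all lie at the two carbon atoms C7 and C9 and at the hydrogen H9 between them. Both sides of the arrow hold the same atoms, and each side is a single molecule.

The reactant, `CCC[CH2:9][C:7]Cl`, is an unbranched chain of five carbon atoms with the carbene carbon C7 at one end. As drawn, C7 has two neighbours, a chlorine atom and C9, and it bears no hydrogen. C9 is a methylene carbon: it carries H9 and one other hydrogen, and it stands between C7 and a propyl chain. H9 is therefore attached to the atom directly bonded to the carbene carbon. The propyl chain is drawn the same way on both sides of the arrow, and none of its bonds stands among the bonds that change. The carbon-chlorine bond is also drawn as a single bond on both sides, and the other hydrogen remains on C9.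

The product, `CCC/[CH:9]=[CH:7]\Cl`, is a chloroalkene whose new features are the H9-C7 bond and the C9-C7 double bond. C7 now bears chlorine and the former H9, C9 bears one hydrogen and the propyl chain, and the drawing places chlorine and the propyl chain cis across the double bond.

Counted from the reactant at its lowest located minimum; in this class one molecule passes through the saddle point; all at B3LYP-D3(BJ)/def2-SVP in the gas phase, the geometries and harmonic frequencies too. Vibrations keep half a quantum each even at absolute zero: the zero-point energy; its change on the way to the saddle point goes into the barrier. A correction of -1.8 kcal/mol leads from 8.5 kcal/mol in electronic energy to 6.7 kcal/mol with zero-point energy. In the 117 reactions counted for this class the median correction is -2.0 kcal/mol, four in five from -2.6 kcal/mol to -1.6 kcal/mol. What to try on a further reaction of the class: take off 2.0 kcal/mol, allow a margin of 0.6 kcal/mol; at least four cases in five stayed inside that. Here: 8.5 kcal/mol less 2.0 kcal/mol leaves 6.5 kcal/mol, against 6.7 kcal/mol computed: 0.2 kcal/mol apart, inside the margin.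

How often such an estimate holds was counted on some computed cases of the class; for further cases it may hold less often.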